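Note to self, start from the drawing and from what sits on the reacting atoms: `Cl[C:4]#[N+:5][O-:8].COC(=O)[C:1]#[C:6]C(C)(C)C>>COC(=O)[c:1]1[o:8][n:5][c:4](Cl)[c:6]1C(C)(C)C`. As drawn, from left to right, this step is a 1,3-dipolar cycloaddition of a nitrile oxide to an alkyne. The nitrile oxide is `Cl[C:4]#[N+:5][O-:8]`: C4 carries a chlorine and is triple-bonded to N5, N5 carries the formal positive charge, and O8, bonded to N5, carries the formal negative charge. The alkyne is `COC(=O)[C:1]#[C:6]C(C)(C)C`, with its triple bond between C1 and C6. C1 carries the methyl ester group through its carbonyl carbon, and C6 carries a tert-butyl group, so each alkyne carbon has one substituent and neither has a hydrogen. Two bonds form: C4-C6 joins the nitrile carbon to the alkyne carbon with the tert-butyl group, and O8-C1 joins the oxygen to the alkyne carbon with the ester group. The product is `COC(=O)[c:1]1[o:8][n:5][c:4](Cl)[c:6]1C(C)(C)C`, a five-membered ring running O8, N5, C4, C6, C1 and back to O8. In it C4-N5 and C6-C1, both drawn triple on the left, are ring bonds, and the formal charges on N5 and O8 are gone. The geometries are those optimised in the gas phase, and a solvent model enters by single-point energies on them; every barrier is taken from the separated molecules; the level is B3LYP-D3(BJ)/def2-SVP throughout, and the kind of energy is electronic. From the gas phase to a conductor-like polarizable continuum model of toluene this step's barrier goes from 7.2 kcal/mol to 8.3 kcal/mol; that makes a shift of +1.1 kcal/mol. With 285 steps of this class counted, a median shift of +1.1 kcal/mol is found, and a span of +0.6 kcal/mol to +1.6 kcal/mol for eight of ten; this step, itself counted, lies within that span. If a further step of this class is in question, the barrier in the gas phase plus 1.1 kcal/mol serves as the estimate of the one in the conductor-like model of toluene; the margin that goes with the estimate is 0.5 kcal/mol (so far does the span reach from its median); the margin takes up the spread of the shift: how near a continuum model comes to a real solvent is another matter. Put to this step, the rule gives 7.2 kcal/mol plus 1.1 kcal/mol, or 8.3 kcal/mol: to the tenth the barrier computed in the conductor-like model of toluene; the barrier in the gas phase, left as it is, lies 1.1 kcal/mol from the value computed in the conductor-like model of toluene.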